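A: The forecaster's starting point was this reaction: `COC(=O)[C:4]1=[C:8](c2ccc(Cl)cc2)[CH2:1][C:5](=O)[O:7][CH2:3]1>>COC(=O)[C:4]([C:8](c1ccc(Cl)cc1)=[CH2:1])=[CH2:3].O=[C:5]=[O:7]`. The forecaster reasoned that the ring should split in a single act, with no intermediate on the way.

B: Which atoms does that involve?

A: The oxygen-containing ring of the reactant has six members. C1 is a methylene carbon between C8 and the carbonyl carbon C5, O7 is the ring oxygen on C5, and C3 is a methylene carbon between O7 and C4. The chlorophenyl group is bonded to C8 and the ester group to C4, and C4 and C8 share the ring double bond.

B: What changes on the way to the products?

A: C1-C5 and C3-O7 break, so C5 and O7 leave as carbon dioxide. C1-C8 and C4-C3 rise to double bonds, C8-C4 drops to a single bond, and O7-C5 rises to a double bond. The step drawn here, read from left to right, is a retro-hetero-Diels-Alder loss of carbon dioxide from a 3,6-dihydro-2-pyranone to a diene.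

B: Did the forecaster treat the two breaking bonds alike?

A: The forecaster reasoned that they should stretch out of step. The forecaster argued that C3-O7 would be the more polar and the weaker bond, and that O7 would take on carboxylate-like negative charge as that bond lengthened.

B: What would support C3 during that stretch?

A: The forecaster pictured allylic cation character at C3, stabilised by the double bond between C4 and C8 and by the aryl group on C8. The forecaster judged C1-C5 to be a sturdier bond with less charge assistance. The forecaster expected C3-O7 to be the more advanced bond, and it guessed that C1-C5 would be the longer of the two distances at the transition state.

B: And the height of the climb, and the look of the transition state?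

A: The forecaster reasoned that the cyclic array of electrons would offer the transition state limited stabilisation, and it guessed its barrier from that. The forecaster judged the transition state to be central. The forecaster reasoned that the fragments would be partly formed there and that the diene would still be bent into the ring shape.

B: Now the calculation. Where does the carbon-carbon bond stand?

A: The optimised structures show a C1-C5 distance of 1.52 Å at the reactant end of the path, then a C1-C5 distance of 1.75 Å at the transition state. The forecast of 2.30 Å for C1-C5 was 0.55 Å too long.

B: And the carbon-oxygen bond?

A: There the path shows a C3-O7 distance of 1.43 Å at the reactant end of the path, then a C3-O7 distance of 2.23 Å at the transition state. The forecast of 2.05 Å for C3-O7 was 0.18 Å too short. For what comes next, by bond order is meant the Wiberg bond order in the IAO basis, by charge the IAO charge, at B3LYP-D3(BJ)/def2-SVP.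

B: Then how far has each breaking bond come?

A: C1-C5 stands at 35% of its change in bond order at the transition state, and C3-O7 stands at 73% of its change in bond order. The bond order of C1-C5 at the transition state, 0.62, is larger than that of C3-O7, 0.25. Along the path C1-C5 lags behind C3-O7. The saddle point has a synchronicity of 0.65 at the transition state.

B: And the bonds that end up double or single?

A: The transition state has a bond order of 1.27 for C1-C8 at the transition state and a bond order of 1.50 for C4-C3. Beside them stand a bond order of 1.28 for C8-C4 and a bond order of 1.52 for O7-C5.

B: Taking the two breaking bonds as a pair, where does the transition state stand?

A: The two breaking bonds have made 54% of their change in bond order on average. The blind forecast that the transition state would be central holds: the transition state is central. As for the profile, the path has a single stage.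

B: What do the charges do at the two ends of the carbon-oxygen bond?

A: The calculation has -0.33 e on O7 at the reactant end of the path and then -0.44 e on O7 at the transition state. For the carbon end, the values are -0.05 e on C3 at the reactant end of the path and -0.08 e on C3 at the transition state.

B: That leaves the energies.

A: The level is ωB97M-V/def2-TZVP//B3LYP-D3(BJ)/def2-SVP in the gas phase and the energies are given in electronic energy, unless something else is named; a barrier is counted from the minimum at the reactant end of the path. The overall balance of the step is a reaction energy in electronic energy between the minima at the two ends of the path at ωB97M-V/def2-TZVP//B3LYP-D3(BJ)/def2-SVP in the gas phase that comes to -3.0 kcal/mol.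

B: And the climb?

A: The climb comes out as a barrier of 44.4 kcal/mol in electronic energy above the minimum at the reactant end of the path at ωB97M-V/def2-TZVP//B3LYP-D3(BJ)/def2-SVP in the gas phase. The blind forecast of 38.0 kcal/mol for the barrier in electronic energy above the minimum at the reactant end of the path at ωB97M-V/def2-TZVP//B3LYP-D3(BJ)/def2-SVP in the gas phase was 6.4 kcal/mol too low.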